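`C[CH:6]=[N+:3]=[N-:9].CC/[CH:1]=[CH:2]/C`

Start with the atoms as drawn. On the diazo side, C6 carries a methyl group and one hydrogen and is doubly bonded to N3, the central nitrogen with the formal positive charge. N9, at the end of the chain, bears the formal negative charge and has no substituent. On the alkene side, C1 and C2 are the two atoms of the double bond: C1 carries an ethyl group, C2 a methyl group, and each has one hydrogen.

The step as drawn is `C[CH:6]=[N+:3]=[N-:9].CC/[CH:1]=[CH:2]/C>>CC[C@@H:1]1[C@H:6](C)[N:3]=[N:9][C@H:2]1C`. The step drawn here, read from left to right, is a 1,3-dipolar cycloaddition of a diazo compound to an alkene.

Reading across the arrow, C6-C1 and N9-C2 are the two new bonds, and a ring of five atoms closes: C1, C6, N3, N9, C2. C1-C2 drops to a single bond, and C6-N3 drops to a single bond. In the ring, a methyl group sits on C6, the ethyl group on C1 and a methyl group on C2, and N3 and N9 are joined by a double bond.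

Two conventions apply from here on. The setting, unless another is named: electronic energy, B3LYP-D3(BJ)/def2-SVP, the gas phase, with a barrier measured from the complex of the two partners. By bond order is meant the Wiberg bond order in the IAO basis, by charge the IAO charge.

The atoms to watch are C6 and C1, and N9 and C2. What separates each pair on the climb? 25% into the stretch of the path in which the bonds change, the electronic energy at B3LYP-D3(BJ)/def2-SVP in the gas phase stands at 15.0 kcal/mol above the complex of the two partners; C6-C1 is 2.45 Å long (bond order 0.17), N9-C2 is 2.41 Å long (0.15).

At the transition state, C1, C2, C6, N3 and N9 form a ring of five atoms. Where on the path does that transition state lie? The transition state lies at 39% of the stretch of the path in which the bonds change.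

How far have C6-C1 and N9-C2 changed there? At the transition state the two forming bonds stand, on average, at 33% of their change in bond order; under 40% counts as early and over 60% as late, so it is early; the per cent of the stretch measures something else, the place on the way. Along the path the bonds change in one stage.

How high is the barrier? The calculation arrives at a 17.3 kcal/mol barrier in electronic energy above the complex of the two partners at B3LYP-D3(BJ)/def2-SVP in the gas phase. Beside it stands a 20.0 kcal/mol barrier in electronic energy above the complex of the two partners at ωB97M-V/def2-TZVP//B3LYP-D3(BJ)/def2-SVP in the gas phase.

What do C6-C1 and N9-C2 come to on the stretch beyond the transition state? 49% into the stretch of the path in which the bonds change, the electronic energy at B3LYP-D3(BJ)/def2-SVP in the gas phase stands at 15.8 kcal/mol above the complex of the two partners; C6-C1 is 2.17 Å long (bond order 0.49), N9-C2 is 2.17 Å long (0.42).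

The point at 49% of that stretch is not the path's end: its energy stands 45.6 kcal/mol above the minimum at the product end of the path. The calculation gives a reaction energy that comes to -29.8 kcal/mol in electronic energy between the minima at the two ends of the path at B3LYP-D3(BJ)/def2-SVP in the gas phase. B3LYP-D3(BJ)/def2-SVP puts this step's reaction energy too high: on the same geometries ωB97M-V/def2-TZVP gives -37.4 kcal/mol.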